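A: Start with `c1c(ccc(c1)F)-c1c(c(C)[n:2][c:1](c1)[C:4]([N:6]1[CH2:5]COC[CH2:7]1)=[O:3])CN`, compound P: a pyridine ring joined by a single bond to a fluorophenyl ring, and joined through the carbonyl carbon C4 to a morpholine ring, whose nitrogen N6 is bonded to C4. The pyridine also carries a methyl group and an aminomethyl group.

B: Then `CCCCCn1ncc2c([c:9](cnc21)[C:8](=[O:13])[N:10]([CH2:12]C#C)[CH2:11]C#C)N`, compound Q: a pyridine ring fused to a pyrazole ring, with a pentyl chain on a pyrazole nitrogen and an amino group on the pyridine. Its C9 carries the carbonyl carbon C8, and C8 is bonded to N10.

A: At the moving part the drawings are alike: a pyridine carbon, a carbonyl group, and a nitrogen bearing a pair of methylene carbons. The step, each time, is a turn around the bond from carbon to nitrogen of a tertiary amide.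

B: They differ there as well. C5 and C7 are tied together through the morpholine ring, with its oxygen opposite N6, while C11 and C12 belong to separate open arms, each ending in a carbon-carbon triple bond. C1 sits beside the ring nitrogen N2, while C9 sits beside the carbon that bears the amino group.

A: The source of the energies and geometries is OrbMol v2, a neural network potential.

B: What happens to the groups on N6?

A: C7 and C5 of compound P trade places: C7 is on the side of O3 at the outset, C5 at the finish. The drawing makes C7 and C5 of compound P equivalent: the two ends differ only in how the rest is folded.

B: How do the torsions run?

A: The torsion angle O3-C4-N6-C5 of compound P moves from about 165° through 62° at the top to about 5°, and the torsion O3-C4-N6-C7 of compound P goes from about -5° at the outset to -61° at the top and to about -165° at the finish. At the top both groups on N6 of compound P lean toward O3, one on each face of the carbonyl plane.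

B: What does the axis do on the way?

A: C4-N6 of compound P reads 1.43 Å at the top, against 1.36 Å at the outset and 1.36 Å at the finish. The sum of the three bond angles at N6 of compound P moves from 360° through about 330° at the top to 359°. C4-O3 of compound P goes from 1.22 Å at the outset to 1.21 Å at the top and to 1.22 Å at the finish.

B: And on the pyridine side of the carbonyl?

A: The group joined through C1-C4 of compound P turns as well. The twist about C1-C4 (zero when flat) of compound P is about 45° at the outset, about 10° at the top and about 45° at the finish.

B: Now the open arms on N10. Which arm holds which side?

A: The side of O13 of compound Q is held by C11 at the outset and by C12 at the finish. The drawing makes C11 and C12 of compound Q equivalent: the two ends differ only in how the rest is folded.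

B: And its axis, with the fused rings beyond C9?

A: C8-N10 of compound Q goes from 1.37 Å at the outset to 1.44 Å at the top and to 1.38 Å at the finish. A turn about C8-C9 of compound Q comes with the motion.

B: What does each climb cost?

A: Gas-phase electronic energy is meant, measured from the starting minimum. The computation returns a barrier of 16.1 kcal/mol for compound P and a saddle point 10.9 kcal/mol above the start for compound Q. A single starting conformer stands behind each barrier.

B: Where do the ends land?

A: The end of compound P lies at 0.3 kcal/mol against the start, which counts as level. The end minus the start of compound Q comes to 0.4 kcal/mol, and the two count as level.

B: Set the barriers side by side.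

A: From compound Q to compound P the barrier goes up by 5.2 kcal/mol.

B: Look beyond the amide as well: the fluorophenyl ring and the aminomethyl group belong to one drawing, the fused pyrazole and the pentyl chain to the other. The molecules differ in more than the groups next to the axis.

A: Each path we followed carried the groups on nitrogen past the carbonyl oxygen. Each molecule has one located transition state here, and more may exist.

B: One last word on where the energies come from. The potential imitates ωB97M-V with def2-TZVPD.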